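How high is the barrier when this iridium complex hands its hydrogens to a ketone? Here is the step: `O=C1OC(c2ccccc2)=N[C@H]1C[C:7](c1ccc(Cl)cc1)=[O:1].[IrH+:3]<-1<-2<-3<-4<-5(<-[cH]6[cH]2[cH]5[cH]3[cH-]64)[O:5]CC[NH:4]1C>>O=C1OC(c2ccccc2)=N[C@H]1C[C@H:7](c1ccc(Cl)cc1)[OH:1].[Ir+:3]<-1<-2<-3<-45(<-[cH]6[cH]1[cH]4[cH]3[cH-]62)[N:4](CC[O:5]5)C`. At the start Ir3 bears cyclopentadienyl and an amino alkoxide. Ir3 also holds H3, and N4 holds a methyl group and H4, while a chain of two carbons links N4 to O5 and closes a five-membered ring with the metal. The ketone carries a para-chlorophenyl group on C7, and a methylene group joins C7 to a five-membered ring bearing a phenyl group. In kind, the step is a transfer of two hydrogens, one from iridium and one from nitrogen, to a carbonyl group. As the drawing has it, C7-H3 and O1-H4 form while Ir3-H3 and N4-H4 break. Both geometries and energies were produced by OrbMol v2, which is a neural network potential. The whole is neutral, as the charges drawn on the metal and on its ring cancel, and the two molecules form a single complex at the start and at the end.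

The forecaster had the structures, the type of step, the method and a remark on the start, and no number. The forecaster took the step as a concerted outer-sphere transfer, with hydride H3 passing from Ir3 to C7 while proton H4 passed from N4 to O1, and with the ketone never sitting on the metal. It judged that a hydrogen bond from N4-H4 to O1 probably held the start together already, leaving little organising cost in the electronic barrier. It saw an electron-rich metal, with the ring ligand and the anionic oxygen O5 pushing density into Ir3-H3, and a para-chloro aryl group making the carbonyl slightly more electrophilic. It reasoned that a modest stacking contact between the aryl group and the ring ligand, with little steric penalty, pointed to a low barrier, with the hydride leading and the proton following late or nearly together. It placed the end slightly uphill, as aromatic conjugation was lost and the metal became an unsaturated amido alkoxide, with nitrogen lone-pair donation and a hydrogen bond from the product alcohol to O5 or N4 winning much of that back. It judged that a mildly endothermic step suggested a central saddle point.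

Here is what the calculation found. In the arrangement computed, the aromatic ring on C7 faces the ring ligand of Ir3. Ir3-H3 runs from 1.58 Å in the first minimum to 1.90 Å at the saddle point, and N4-H4 goes from 1.02 Å in the first minimum to 1.19 Å in the transition structure. The hydride still bridges metal and carbon at the saddle point, nearer to carbon, while the proton is on the move. The forecast of 1.72 Å for Ir3-H3 at the transition state ended up 0.18 Å too short. C7-H3 moves from 1.22 Å in the transition state to 1.10 Å in the second minimum, and in the second minimum O1-H4 reads 0.98 Å. The guess of 1.58 Å for C7-H3 at the saddle point ended up 0.36 Å too long. No length is given for O1-H4 in the transition structure, where the method is less sure. O1-C7 moves from 1.22 Å in the first minimum to 1.32 Å at the saddle point and to 1.41 Å in the second minimum. The angle N4-H4-O1 measures 169° at the saddle. The frame around the metal moves too: in the first minimum Ir3-N4 is 2.14 Å, at the saddle point 2.08 Å, in the second minimum 1.94 Å. Ir3-O5 goes from 2.07 Å through 2.00 Å at the saddle point to 1.96 Å. OrbMol v2 imitates ωB97M-V/def2-TZVPD, and a small network taught at that level on like steps corrected its electronic energies. Electronic energies contain no zero-point energy, while a hydrogen moves in this step. The scale is gas-phase electronic energy, from the starting form. The step costs a 19.1 kcal/mol barrier. A single arrangement and conformer of the partners was followed, and a lower one is not ruled out. On the barrier the forecaster said 10.0 kcal/mol, which is 9.1 kcal/mol too low. Counted from the start, the final form is 4.0 kcal/mol higher. On end minus start the forecaster gave 3.0 kcal/mol, which is 1.0 kcal/mol too low.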